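In `C[N-:2][N+:1]#[C:9]C(F)(F)F.COC(=O)[C:7]#[N:4]>>COC(=O)[c:7]1[n:2](C)[n:1][c:9](C(F)(F)F)[n:4]1`, a methyl group sits on N2 and a trifluoromethyl group on C9, the two ends of the nitrile imine, and the ester group sits on C7, the carbon of the cyano group. As drawn, from left to right, this step is a 1,3-dipolar cycloaddition of a nitrile imine to a cyano group. The molecule on the left is an open chain running from the methyl group through N2, N1 and C9 to the trifluoromethyl group. It is neutral overall: N2 carries a formal minus charge, N1 a formal plus charge, and N1 and C9 share a triple bond. Its partner is methyl cyanoformate, a methyl ester with a triple bond between C7 and N4. The right side holds one molecule, a triazole with no formal charges, whose ring of five atoms is made up of three nitrogens and two carbons. Two bonds are new on that side. C9-N4 forms between the carbon end of the chain and the nitrogen of the cyano group. N2-C7 forms between the negatively charged nitrogen and the cyano carbon, and it places the methyl group and the ester group on neighbouring ring atoms. No pair of bonded atoms comes apart outright. Both triple bonds of the left side are drawn as double bonds in the ring. Energies, geometries and harmonic frequencies alike come from B3LYP-D3(BJ)/def2-SVP, gas phase; the two reaction energies told here are taken between the separate, relaxed molecules of the two sides, as the product side's energy less the reactant side's; in this class two molecules become one. This step's reaction energy: -94.4 kcal/mol in electronic energy, -89.3 kcal/mol with zero-point energy; the correction is +5.1 kcal/mol. The correction is a change in zero-point energy, the energy that every vibration keeps even at absolute zero: where two molecules join, part of their translation and rotation turns into new vibrations, which add to the product side's zero-point energy. Over 22,029 computed steps of every class in which two molecules become one (up to 28 non-hydrogen atoms), the corrections have their median at +4.5 kcal/mol; +3.4 kcal/mol to +5.6 kcal/mol holds four in five; without a class to go by, the estimate is the electronic reaction energy plus 4.5 kcal/mol, give or take 1.1 kcal/mol. That count is mostly of cycloadditions, though, and a whole class of any kind can lie outside its margin. For the 63 steps counted in this class alone the correction has a median of +5.4 kcal/mol and spans +5.0 kcal/mol to +6.5 kcal/mol in four cases of five; this step's own correction lies inside that range. With the class known, add 5.4 kcal/mol to a further step's electronic reaction energy to get the one with zero-point energy, with a margin of 1.1 kcal/mol (how far that range reaches from its median); neither margin says how accurate a reaction energy is at this level: each measures the spread of the correction. On this step, by the count of molecules alone, -94.4 kcal/mol plus 4.5 kcal/mol gives -89.9 kcal/mol, 0.6 kcal/mol from the computed -89.3 kcal/mol: inside the count's margin of 1.1 kcal/mol. With the class's median instead, -94.4 kcal/mol plus 5.4 kcal/mol makes -89.0 kcal/mol, 0.3 kcal/mol away from the computed -89.3 kcal/mol, inside the class's margin of 1.1 kcal/mol; of the two the class's rule lands nearer.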